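The 4-methoxyphenyl member: `COc1ccc([C:5](=[CH2:2])[CH2:6][O:7][C:8](OC)=[S:3])cc1>>COc1ccc([C:5]([CH2:2][S:3][C:8](OC)=[O:7])=[CH2:6])cc1`. The 3-methoxyphenyl member: `COc1cccc([C:5](=[CH2:2])[CH2:6][O:7][C:8](OC)=[S:3])c1>>COc1cccc([C:5]([CH2:2][S:3][C:8](OC)=[O:7])=[CH2:6])c1`. One class holds both reactions shown: taken from left to right as drawn, either one is a [3,3] rearrangement of an O-allylic thiono compound to the S-allylic thiolo compound, drawn as one step.

Both members carry the same labelled chain, and the bond changes are the same in both, so I note them once. On the left-hand side of each stands an allyl unit: C2 is a terminal methylene, doubly bonded to C5, and C5 is singly bonded to the methylene C6. C6 carries O7, and O7 is bonded to C8, a carbon that also bears a methoxy group and a double bond to S3. On the right-hand side of each, S3 sits on C2, and C6 is the terminal methylene. New on the right-hand side is the S3-C2 bond; O7-C6 is gone. C6-C5 rises to a double bond, C5-C2 drops to a single bond, C8-O7 rises to a double bond, and S3-C8 drops to a single bond.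

The one group that differs is the aryl group on C5. C5 is an atom whose bonds change, and the phenyl ring is bonded to it on both sides of each reaction. The ring methoxy group sits further off, on that ring, on both sides. In the 4-methoxyphenyl member it stands on the ring carbon opposite the one bonded to C5. In the 3-methoxyphenyl member one ring carbon lies between its carbon and the one bonded to C5.

In the solvent model no structure is relaxed again: reactants and products stand as optimised in the gas phase; two reaction energies within 1.0 kcal/mol of each other are too close to call; otherwise the more negative one is named as the lower; the four reaction energies are electronic energies, computed at B3LYP-D3(BJ)/def2-SVP; both reaction energies are defined alike: the difference between the reactant and the product, each at its lowest located minimum, with the left-hand side subtracted. In the gas phase the reaction energy of the 4-methoxyphenyl member is -15.3 kcal/mol and that of the 3-methoxyphenyl member -16.5 kcal/mol, so that the 3-methoxyphenyl member lies 1.2 kcal/mol lower. The reaction energies in a conductor-like polarizable continuum model of acetonitrile are -15.3 kcal/mol (the 4-methoxyphenyl member) and -15.9 kcal/mol (the 3-methoxyphenyl member), 0.6 kcal/mol from each other: no lower member is named. The difference, the 3-methoxyphenyl member's reaction energy less the 4-methoxyphenyl member's, is itself a reaction energy: that of a formal exchange, the 3-methoxyphenyl member's reaction run forwards and the 4-methoxyphenyl member's run backwards. The shifts from the gas phase to the conductor-like model of acetonitrile are 0.0 kcal/mol (the 4-methoxyphenyl member) and +0.6 kcal/mol (the 3-methoxyphenyl member); with its sign, the difference is -1.2 kcal/mol before and -0.6 kcal/mol after the change, 0.6 kcal/mol apart. For 143 pairs from 121 reactions of the class, one reaction energy shifts by 0.4 kcal/mol and a pair's difference by 0.3 kcal/mol (median sizes); in eight pairs out of ten the difference changes by 0.6 kcal/mol at most; a lower member is named in the gas phase in 64 pairs; in the conductor-like model of acetonitrile that member stays lower in 52, gives way in none, and the call is too close in 12; this pair was itself counted. If the pair is a new one of this class, the difference in the gas phase serves as the estimate in the conductor-like model of acetonitrile, to within 0.6 kcal/mol eight times out of ten; in 52 of the 64 ranked pairs the lower member stays the same; the 0.3 kcal/mol of a difference compares with 0.4 kcal/mol for a reaction energy on its own: larger, though not double; the counts compare one setting with the other and give no verdict on the continuum model. The rule, applied to this pair, misses by 0.6 kcal/mol, within the 0.6 kcal/mol allowed; in the gas phase the lower reaction energy belongs to the 3-methoxyphenyl member; in the conductor-like model of acetonitrile the call is too close.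

How often such an estimate holds was counted on some computed cases of the class; for further cases it may hold less often.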